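Which groups sit on the reacting atoms? In the imine `C/[N:7]=[CH:3]/c1cccc(F)c1`, N7 carries a methyl group, and C3 carries one hydrogen and a phenyl ring with a fluorine meta to C3. In the amine borane `[BH3-:4][NH3+:6]`, B4 and N6 are joined by a single bond. B4 carries three hydrogens, H4 among them, and N6 carries three, H6 among them. B4 is drawn with a negative formal charge and N6 with a positive one.

What is the reaction as drawn? It is `[BH3-:4][NH3+:6].C/[N:7]=[CH:3]/c1cccc(F)c1>>[BH2:4][NH2:6].C[NH:7][CH2:3]c1cccc(F)c1`. The step drawn here, read from left to right, is a transfer of two hydrogens from an amine borane to an imine.

Which bonds change? The H6-N6 bond breaks and the H6-N7 bond forms, so H6 passes from the nitrogen of the amine borane to the imine nitrogen. The B4-H4 bond breaks and the H4-C3 bond forms, so H4 passes from boron to the imine carbon. The two hydrogens start on the neighbouring atoms B4 and N6 and end on the neighbouring atoms C3 and N7. The C3-N7 bond drops to a single bond.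

Which parts stay as they are? The ring and its fluorine stand the same on both sides, and so does the methyl group on N7.

What comes out? The amine borane gives `[BH2:4][NH2:6]`, in which B4 and N6 each bear two hydrogens and both atoms are drawn uncharged. The imine gives the amine `C[NH:7][CH2:3]c1cccc(F)c1`. Its N7 now bears the former H6, and its C3 bears the former H4 beside its original hydrogen.

Both barriers are electronic energies in the gas phase, counted from the separated molecules, on geometries from B3LYP-D3(BJ)/def2-SVP.

-7.4 kcal/mol: by so much this step's barrier moves from B3LYP/def2-SVP, 14.3 kcal/mol, to B3LYP-D3(BJ)/def2-SVP, 6.9 kcal/mol.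

For that change the class's median is -7.4 kcal/mol over 52 steps computed alike; eight of ten lie between -8.0 kcal/mol and -6.5 kcal/mol; this step lies inside that span.

What to allow for on a next step of this class computed alike: 0.9 kcal/mol around the barrier at B3LYP/def2-SVP with the class's median added, as in eight of ten or more of these steps.

On this step itself 14.3 kcal/mol with the median added gives 6.9 kcal/mol, 0.0 kcal/mol from the 6.9 kcal/mol at B3LYP-D3(BJ)/def2-SVP: within that allowance; with nothing added the two barriers lie 7.4 kcal/mol apart; this step is itself among the 52 steps counted. On the same geometries the more reliable ωB97M-V/def2-TZVP gives this step a barrier of 14.0 kcal/mol.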